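How do the bonds change in `O=C(C(F)(F)F)[C:6]1=[CH:8][CH2:9][CH2:2]1>>O=C(C(F)(F)F)[C:6]([CH:8]=[CH2:9])=[CH2:2]`, and what does the barrier of this step come to in two kinds of calculation?

One bond has to be broken, C9-C2, and three others stay in place and change their order: C9-C8, C6-C2 and C8-C6. As drawn, from left to right, this step is an electrocyclic ring opening of a cyclobutene.

Let us take the reactant atom by atom, with the labels in view: `O=C(C(F)(F)F)[C:6]1=[CH:8][CH2:9][CH2:2]1`. Its ring holds four carbons. Going round, they are C6, C8, C9 and C2, and C2 closes the ring back onto C6. The ring double bond lies between C6 and C8, and the single bond C9-C2 lies opposite it, between the two saturated ring carbons.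

Now look at what each ring atom carries. C6 bears the one substituent on the ring, a carbonyl group whose carbon also holds a trifluoromethyl group. C8 bears one hydrogen, while C9 and C2 bear two hydrogens each. The carbonyl group and the trifluoromethyl group take no part in the bond changes, and every hydrogen stays on its carbon. Reactant and product are therefore isomers, and the step involves one molecule alone.

Next come the changes themselves. C9-C2 breaks, and the ring opens. C9-C8 rises to a double bond, C6-C2 rises to a double bond, and C8-C6 drops to a single bond.

The product, `[CH2:9]=[CH:8][C:6](=[CH2:2])C(=O)C(F)(F)F`, is an open chain with two new methylene ends: C9 is doubly bonded to C8, and C2 is doubly bonded to C6, which still carries the carbonyl group.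

Gas phase, electronic energies, barriers from the reactant at its lowest located minimum; the geometries come from B3LYP-D3(BJ)/def2-SVP.

Between B3LYP/def2-SVP and B3LYP-D3(BJ)/def2-SVP this step's barrier moves by -0.8 kcal/mol: from 34.9 kcal/mol to 34.1 kcal/mol.

That move has a median of -0.7 kcal/mol in its class (208 steps computed alike) and runs from -1.0 kcal/mol to +0.1 kcal/mol in eight of ten: this step lies inside that span.

A next step of this class computed alike: its barrier at B3LYP/def2-SVP plus the class's median, give or take 0.8 kcal/mol, is what to expect at B3LYP-D3(BJ)/def2-SVP: it held in eight of ten or more of these steps.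

Tried on this step: 34.2 kcal/mol expected, 34.1 kcal/mol found at B3LYP-D3(BJ)/def2-SVP: off by 0.1 kcal/mol, inside the allowance.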